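Let us put the reactant on the board, `C[Si](C)(C)[C@H:1]([CH:6]=[CH2:4])[O:9][C:3]#[N:5]`, and see what sits where. C1 is the saturated carbon in the middle of things: it carries the trimethylsilyl group, a hydrogen, the vinyl group through C6, and the oxygen O9 of the cyanate group. O9 is joined to C3, and C3 ends in a triple bond to N5. At the other side, C6 is doubly bonded to the terminal methylene C4. In the product, `C[Si](C)(C)/[CH:1]=[CH:6]/[CH2:4][N:5]=[C:3]=[O:9]`, the nitrogen sits on C4 and the heteroatom chain has become an isocyanate group.

So we can read the bookkeeping off the drawings. N5-C4 forms. O9-C1 breaks. C1-C6 rises to a double bond and C6-C4 drops to a single bond. Inside the cyanate, C3-O9 rises to a double bond, and the triple bond N5-C3 is drawn as a double bond in the product. If we go round C1, C6, C4, N5, C3, O9, we count the six reacting atoms that make up the ring of the transition state.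

What would one say with the structures alone? The forecaster reasoned that the isocyanate is the more stable arrangement, so that the step should run strongly downhill. From that it expected a transition state on the reactant side. The forecaster thought the shift should be an easy one, and it expected the silyl group on C1 to ease it a little further by supporting positive character where the oxygen leaves. On the sequence, the forecaster argued that the leaving oxygen belongs to a stabilised cyanate fragment that would tolerate partial departure, so that the breaking of O9-C1 should run ahead of the making of N5-C4. It still expected a single transition state and no intermediate.

Now we walk along the path, and we need our conventions on the board: unless something else is named, an energy here is an electronic energy at B3LYP-D3(BJ)/def2-SVP in the gas phase, and a barrier is counted from the minimum at the reactant end of the path. We also fix that bond orders are Wiberg bond orders in the IAO basis and charges are IAO charges.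

We stop on the reactant side of the summit and look at the two ends of the allyl unit, oxygen at C1 and nitrogen at C4: at 25% of the stretch of the path in which the bonds change the electronic energy at B3LYP-D3(BJ)/def2-SVP in the gas phase is 11.1 kcal/mol above the minimum at the reactant end of the path, with N5-C4 at 2.65 Å (bond order 0.09), O9-C1 at 1.90 Å (0.47).

Where is the summit itself? In the calculation, the transition state lies at 33% of the stretch of the path in which the bonds change. The blind forecast that the transition state would be early holds: judged by how far the bond changes have come, the transition state is early.

How high is it? The path has a barrier in electronic energy above the minimum at the reactant end of the path at B3LYP-D3(BJ)/def2-SVP in the gas phase that comes to 11.5 kcal/mol. On the same geometries the second method gives a barrier in electronic energy above the minimum at the reactant end of the path at ωB97M-V/def2-TZVP//B3LYP-D3(BJ)/def2-SVP in the gas phase that comes to 16.2 kcal/mol. Against the height of the path itself, the blind forecast of 21.0 kcal/mol for the barrier in electronic energy above the minimum at the reactant end of the path at B3LYP-D3(BJ)/def2-SVP in the gas phase came out 9.5 kcal/mol too high.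

Next we ask how the two bonds share the journey. For the oxygen end, O9-C1 is half changed at 28% of the stretch of the path in which the bonds change, and for the nitrogen end, N5-C4 is half changed at 65% of that stretch. The blind forecast that O9-C1 would change before N5-C4 along the path holds: along the path O9-C1 changes before N5-C4.

Is there any pause between the two events? As to the shape of the path, the forecast that the path would run in one stage holds: along the path the bonds change in one stage.

Finally we go to the product end and look once again at C4 with its nitrogen and C1 with its departed oxygen: at 99% of the stretch of the path in which the bonds change the electronic energy at B3LYP-D3(BJ)/def2-SVP in the gas phase is 18.0 kcal/mol below the minimum at the reactant end of the path, with N5-C4 at 1.52 Å (bond order 0.89), O9-C1 at 2.70 Å (0.01).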